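Two bonds have to be made and one broken in `N[C:4](O)=[O:5].C=[C:6](C)[C:2](C)=O>>C=[C:6](C)[C@@:4](N)(O)[O:5][C:2](C)=O`: C6-C4 forms, C2-O5 forms and C2-C6 breaks. In this step, as in every member of its class, a carbon-carbon bond forms, a carbon-oxygen bond forms, a carbon-carbon bond breaks and a carbon-oxygen double bond becomes a single bond; the members are steps that start from two molecules, all from a public data set and recomputed here. In the steps of one class the same bonds change and the same ones share an atom; the members have at most 10 non-hydrogen atoms. One molecule, `N[C:4](O)=[O:5]`, is carbamic acid: C4 is its central carbon, bearing an amino group and a hydroxyl group and doubly bonded to O5. Its partner, `C=[C:6](C)[C:2](C)=O`, is a methyl ketone: C2 is the carbonyl carbon, bearing a methyl group and a doubly bonded oxygen that carries no label, and its remaining bond goes to C6. The alkene carbon C6 bears a methyl group and is doubly bonded to a terminal methylene carbon. C2-C6 is the single bond between these two carbons of the ketone. Both new bonds run between the two molecules: C6-C4 joins the alkene carbon to the central carbon of the acid, and C2-O5 joins the carbonyl carbon of the ketone to the carbonyl oxygen of the acid. C4-O5 drops to a single bond. At the saddle point, the reacting atoms C2, C6, C4 and O5 form a ring of four atoms. The product `C=[C:6](C)[C@@:4](N)(O)[O:5][C:2](C)=O` is one open-chain molecule in which C4 bears four different groups, the amino group, the hydroxyl group, O5 and C6, and is drawn as a stereocentre; C6 bears C4 in place of C2, and O5 links C4 to C2, now the carbonyl carbon of an acetate ester. The two barriers are taken from the separated molecules; one level serves throughout, B3LYP-D3(BJ)/def2-SVP, for geometries and harmonic frequencies too; free energies are for ideal gases at 1 atm each, 298.15 K; in this class two molecules meet at the saddle point. Zero-point energy, thermal enthalpy and entropy all change on the way up; the first two changes, and minus the temperature times the third, make the electronic barrier a free energy of activation. +14.4 kcal/mol: that is the correction of this step, whose barrier is 75.3 kcal/mol in electronic energy and 89.7 kcal/mol in free energy. The entropy term alone comes to +15.0 kcal/mol: at the saddle point two molecules move as one unit, and free motion has turned into vibration. 72 of this class's steps give a median correction of +13.2 kcal/mol; their middle four fifths span +11.1 kcal/mol to +15.2 kcal/mol; the step told here lies inside that range. With 13.2 kcal/mol added, the electronic barrier met the barrier in free energy within 2.1 kcal/mol in at least four of five counted steps; the same serves for a further step of the class. Here: 75.3 kcal/mol plus 13.2 kcal/mol makes 88.5 kcal/mol, against 89.7 kcal/mol computed: 1.2 kcal/mol apart, inside the margin.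

How often such an estimate holds was counted on some computed cases of the class; for further cases it may hold less often.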